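Bonds to make and break, by label, in `Brc1ccc([N+:3]([CH-:7][CH:8]=[CH2:9])=[CH2:4])cc1>>Brc1ccc([N:3]2[CH:7]=[CH:8][CH2:9][CH2:4]2)cc1`: that is where these notes start. As drawn, from left to right, this step is a 1,5-electrocyclisation of a C-vinyl azomethine ylide. C4-C9 is the one new bond, joining two methylene ends that share no bond on the left. On the break side, the drawing has no pair of atoms losing their connection. N3-C4 drops to a single bond, C8-C9 drops to a single bond, and C7-C8 rises to a double bond.

Left-hand molecule: N3 has a formal plus charge and three neighbours, namely the para-bromophenyl ring, C4 and C7. C4 is a methylene end, doubly bonded to N3. C7 carries one hydrogen and the formal minus charge, and it is singly bonded to N3 and to C8. C8 carries one hydrogen and is doubly bonded to C9, a methylene end too.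

Right-hand molecule: a five-membered ring with one nitrogen, and the para-bromophenyl group on that nitrogen. The ring has one carbon-carbon double bond, attached at the nitrogen, and two adjacent methylene groups. Neither formal charge remains on this side.

Reaction energies are differences between the reactant and the product, each at its lowest located minimum; all energies are electronic energies in the gas phase; only the level of the energy changes: the geometries are those of B3LYP-D3(BJ)/def2-SVP. From B3LYP-D3(BJ)/def2-SVP to ωB97M-V/def2-TZVP this step's reaction energy goes from -43.2 kcal/mol to -49.3 kcal/mol; that is a shift of -6.1 kcal/mol. Over 124 counted steps of this class, the median shift is -6.4 kcal/mol and eight of ten fall between -8.1 kcal/mol and -3.9 kcal/mol; this step, one of those counted, lies inside that span. On a further step of the class, the estimate of the reaction energy at ωB97M-V/def2-TZVP is the value at B3LYP-D3(BJ)/def2-SVP less 6.4 kcal/mol, with a margin of 2.5 kcal/mol, as far as that span reaches from the median; the margin is on the shift between the two levels alone, not on how accurate either level is. On this step: -43.2 kcal/mol less 6.4 kcal/mol gives -49.6 kcal/mol; the calculation at ωB97M-V/def2-TZVP has -49.3 kcal/mol, a gap of 0.3 kcal/mol, inside the margin.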